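Notes on this step, for later. What the forecaster could see: the structures, the bonds that change, and what was asked. What it could not see: any number from the calculation. The reaction as drawn: `O=C(c1[c:4](n2c(C3CC3)csc2n1)[Cl:8])N1CCN([C@H]2CC[C@@H](CC2)O)C(=O)C1.C[NH:6]C>>C1(c2n3c(sc2)nc(C(N2CC(=O)N(CC2)[C@H]2CC[C@@H](CC2)O)=O)[c:4]3[NH+:6](C)C)CC1.[Cl-:8]`

The change drawn is an attack by a neutral amine at a heteroaryl carbon that bears chlorine. In the substrate C4 bears Cl8, and in the dimethylamine N6 bears two methyl groups and one hydrogen. C4-N6 forms and C4-Cl8 breaks. The product side holds a cation with its positive charge on N6, plus a chloride ion.

The forecaster judged C4 a poor electrophile. It reasoned that the amide carbonyl and the ring imine-type nitrogen would give only moderate help at that carbon. The forecaster argued that the lone pair of the bridgehead nitrogen would feed the ring and work against attack. The forecaster assumed that no base would be on hand, so the products would have to be an ion pair. It reasoned that this charge separation would be costly and that only the attraction between the departing chloride and the developing ammonium center could offset it. The forecaster argued that the ionic products should lie high and that the transition state should therefore be late. It expected N6 to be close to bonded to C4 there, and it expected C4-Cl8 to be stretched substantially. It also expected ion-pair attraction to reduce the barrier only in part.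

Geometries and energies come from OrbMol v2 (a neural network potential). One note on the energies: barriers count from the separate molecules, as gas-phase electronic energy, unless said otherwise.

How high is this step? The computation finds a barrier of 17.1 kcal/mol. The blind guess of 42.0 kcal/mol for the barrier ended up 24.9 kcal/mol too high. A single starting conformer lies behind the barrier.

Now the saddle point itself. Wiberg bond orders and charges are from GFN2-xTB. How far have the two bonds changed there? The structure shows a C4-N6 bond order of 0.49 at the saddle and a C4-Cl8 bond order of 0.89. And where has the charge gone between the two molecules? The substrate has taken up charge at the transition state, and the dimethylamine has given up charge at the saddle point.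

Lengths next. Take C4-N6, the bond that forms. The optimised structures have a C4-N6 separation of 1.44 Å at the product end and C4-N6 at 1.81 Å at the transition state. The guess of 1.68 Å for C4-N6 proved 0.13 Å too short.

Then C4-Cl8, the bond that breaks. The computed structures give C4-Cl8 at 1.70 Å at the path's start and C4-Cl8 at 1.82 Å at the transition state. The forecast of 2.35 Å for C4-Cl8 proved 0.53 Å too long. The potential stands in for ωB97M-V/def2-TZVPD. The energy of the saddle point was lowered by three tenths of a kcal/mol, to agree with DFT on similar steps.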